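`N/[CH:5]=[N:8]\C[CH2:3][NH:2]O`

Look at what sits on the reacting atoms. C5 carries an amino group and a hydrogen, and it is double-bonded to N8. N8 is joined to a methylene carbon, that carbon is joined to C3, and C3 is joined to N2. N2 bears a hydroxyl group and a hydrogen. Here is the reaction as drawn: `N/[CH:5]=[N:8]\C[CH2:3][NH:2]O>>N[C@H:5]([N:8]1C[CH2:3]1)[NH:2]O`.

Which bonds must change? Two bonds form, N2-C5 and C3-N8; C3-N2 breaks; and C5-N8 drops to a single bond. The drawn product holds a three-membered ring.

What would you expect from the structures alone? The forecaster reasoned that N8 would attack C3 from the back side and that N2 would leave as an anionic fragment. It expected a cyclic cation to remain beside that fragment. The forecaster reasoned that such a charge-separated pair could not persist, and that N2 would then swing onto C5. The forecaster judged the displacement at C3 to be the hard part, and it thought a poor leaving group and the closing ring would make that displacement costly. The forecaster thought that step would fix the height of the barrier. The forecaster reasoned that C3-N8 would change before N2-C5, since N2 could add to C5 only once it was free. The forecaster judged the transition state to be central. It expected the path to run in two stages, with a flat region before N2 reached C5.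

Now walk along the path with me. For all that comes, the level is B3LYP-D3(BJ)/def2-SVP in the gas phase and the energies are given in electronic energy, unless something else is named; a barrier is counted from the minimum at the reactant end of the path. The bond orders are of Wiberg's kind, in the IAO basis.

Look at N2, C3 and N8: at 50% of the stretch of the path in which the bonds change the electronic energy at B3LYP-D3(BJ)/def2-SVP in the gas phase is 66.8 kcal/mol above the minimum at the reactant end of the path, with N2-C5 at 1.55 Å (bond order 0.79), C3-N8 at 2.31 Å (0.16), C3-N2 at 1.98 Å (0.64).

Where does the transition state lie? The transition state comes at 69% of the stretch of the path in which the bonds change. As for its place on the path, the blind forecast that the transition state would be central does not hold: judged by how far the bond changes have come, the transition state is late.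

How high is that top? The calculation gives a barrier of 74.1 kcal/mol in electronic energy above the minimum at the reactant end of the path at B3LYP-D3(BJ)/def2-SVP in the gas phase. Beside it stands a barrier of 76.5 kcal/mol in electronic energy above the minimum at the reactant end of the path at ωB97M-V/def2-TZVP//B3LYP-D3(BJ)/def2-SVP in the gas phase. The blind forecast of 45.0 kcal/mol for the barrier in electronic energy above the minimum at the reactant end of the path at B3LYP-D3(BJ)/def2-SVP in the gas phase was 29.1 kcal/mol too low.

Do the bonds change together or one after the other? The blind forecast that C3-N8 would change before N2-C5 along the path does not hold: along the path C3-N8 lags behind N2-C5. For the bond that breaks, along the path C3-N2 lags behind N2-C5.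

And how many stages does the path have? The blind forecast that the path would run in two stages does not hold: the path has a single stage.

Now return to C3-N8: at 74% of the stretch of the path in which the bonds change the electronic energy at B3LYP-D3(BJ)/def2-SVP in the gas phase is 73.3 kcal/mol above the minimum at the reactant end of the path, with N2-C5 at 1.50 Å (bond order 0.91), C3-N8 at 2.10 Å (0.53), C3-N2 at 2.31 Å (0.28). The point at 74% of that stretch is not the path's end: its energy stands 48.3 kcal/mol above the minimum at the product end of the path. Overall, the step carries a reaction energy in electronic energy between the minima at the two ends of the path at B3LYP-D3(BJ)/def2-SVP in the gas phase that comes to 25.0 kcal/mol.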